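`COC(=O)[CH:3]=[N+:2]=[N-:8].CN(C)[CH:7]=[CH2:5]`

The methyl ester group sits directly on C3 of the diazo compound `COC(=O)[CH:3]=[N+:2]=[N-:8]`, and C3 also bears one hydrogen. C3 is joined by a double bond to N2, which carries a formal positive charge, and N2 is joined by a double bond to the terminal N8, which carries a formal negative charge. The alkene `CN(C)[CH:7]=[CH2:5]` has a dimethylamino group on C7, which also bears one hydrogen; its other alkene carbon, C5, is an unsubstituted methylene end. The product as drawn is `COC(=O)[C@H:3]1[N:2]=[N:8][CH2:5][C@H:7]1N(C)C`. The step drawn here, read from left to right, is a 1,3-dipolar cycloaddition of a diazo compound to an alkene. C3 and N8 are the two ends of the chain C3, N2, N8, and C7 and C5 are the two atoms of the carbon-carbon double bond. Two bonds form. The new bond C3-C7 joins the ester-bearing carbon of the diazo compound to the amino-bearing carbon of the alkene. The new bond N8-C5 joins the terminal nitrogen to the methylene end. Of the bonds present in the reactants, C3-N2 drops to a single bond and C7-C5 drops to a single bond. N2-N8 is drawn as a double bond on both sides of the arrow. No atom is lost, and the hydrogens on C3 and C7 stay in place. What is new in the product is a five-membered ring of C3, N2, N8, C5 and C7, uncharged at every atom as drawn. The ester group on C3 and the dimethylamino group on C7 stand on neighbouring ring carbons, and both of these carbons are drawn as stereocentres. B3LYP-D3(BJ)/def2-SVP, gas phase, for energies, geometries and harmonic frequencies alike; in this class two molecules meet at the saddle point, and both barriers count from the separated molecules. Vibrations keep half a quantum each even at absolute zero: the zero-point energy; its change on the way to the saddle point goes into the barrier. A correction of +1.0 kcal/mol leads from 16.6 kcal/mol in electronic energy to 17.6 kcal/mol with zero-point energy. Four in five of 641 counted reactions of the class show a correction from +1.2 kcal/mol to +2.0 kcal/mol, median +1.6 kcal/mol. For a further reaction of the class: its electronic barrier plus 1.6 kcal/mol, margin 0.4 kcal/mol: enough in at least four of five counted reactions. Here: 16.6 kcal/mol plus 1.6 kcal/mol makes 18.2 kcal/mol, against 17.6 kcal/mol computed: 0.6 kcal/mol apart, outside the margin. B3LYP-D3(BJ)/def2-SVP puts this step's electronic barrier too low: on the same geometries ωB97M-V/def2-TZVP gives 23.6 kcal/mol.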